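The question is which bonds have to be made and broken, and between which labelled atoms, in `C[C:4]1=[CH:9][CH:7]=[CH:5]C1.O=C[C:6](Br)=[CH2:2]>>C[C@:4]12C[C@H:5]([CH:7]=[CH:9]1)[C@@:6](Br)(C=O)[CH2:2]2`. The step drawn here, read from left to right, is a Diels-Alder reaction. Two bonds form, C4-C2 and C5-C6, and no link between two atoms breaks. One reactant, `C[C:4]1=[CH:9][CH:7]=[CH:5]C1`, is a methylcyclopentadiene: a five-membered carbon ring with the double bonds C4-C9 and C7-C5, joined by the single bond C9-C7, and a methylene carbon linking C5 back to C4. C4 carries the methyl group, and C5 carries one hydrogen. The other reactant, `[CH2:2]=[C:6](Br)C=O`, is an alkene with the double bond C2-C6: C2 is a methylene end, and C6 carries a bromine atom and the formyl group. On the product side stands `C[C@@:4]12[CH:9]=[CH:7][C@@H:5](C1)[C@@:6](Br)(C=O)[CH2:2]2`, a bridged bicycle. Its six-membered carbon ring runs through C4, C9, C7, C5, C6 and C2, and the methylene carbon of the diene bridges C4 and C5. In that ring C9-C7 rises to a double bond, C4-C9 drops to a single bond, C7-C5 drops to a single bond and C2-C6 drops to a single bond. Both levels are run on one set of geometries, from B3LYP-D3(BJ)/def2-SVP; the comparison is of electronic energies in the gas phase; each reaction energy is taken between the separate, relaxed molecules of the two sides. At M06-2X/def2-TZVP this step's reaction energy is -28.2 kcal/mol; at ωB97M-V/def2-TZVP it is -31.8 kcal/mol, a shift of -3.6 kcal/mol. For this class (4,069 counted steps), the shift has a median of -2.7 kcal/mol, eight of ten from -4.1 kcal/mol to -1.8 kcal/mol; this step is among those counted and lies inside that span. As to a further step of the class, take 2.7 kcal/mol off the value at M06-2X/def2-TZVP, and the result estimates that step's reaction energy at ωB97M-V/def2-TZVP, usually to within 1.4 kcal/mol, that span's farthest reach from its median; the margin is on the shift between the two levels alone, not on how accurate either level is. Applied to this step, the rule turns -28.2 kcal/mol into -30.9 kcal/mol (less 2.7 kcal/mol), against -31.8 kcal/mol at ωB97M-V/def2-TZVP, 0.9 kcal/mol away, inside the margin.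

How often such an estimate holds was counted on some computed cases of the class; for further cases it may hold less often.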